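As drawn, `FC(F)[C:1]([CH:10]=[C:6]=[O:7])=[O:4].C[C:3]#[C:8]C>>C[c:3]1[o:4][c:1](C(F)F)[cH:10][c:6](=[O:7])[c:8]1C` carries a difluoromethyl group on C1, the carbonyl carbon of the alpha-oxoketene, and a methyl group on each of C3 and C8, the two carbons of the alkyne.

The step drawn here, read from left to right, is a [4+2] cycloaddition of an alpha-oxoketene with an alkyne to a 4H-pyran-4-one.

The alpha-oxoketene is an open chain: O4 is double-bonded to C1, C1 is singly bonded to C10, C10 bears one hydrogen and is double-bonded to C6, and C6 is double-bonded to O7 at the ketene end. The alkyne is symmetrical, with a methyl group at either end of its C3-C8 triple bond. The product is a single molecule, a six-membered ring of five carbons and one oxygen. Two bonds are new on the product side, O4-C3 and C6-C8, and each ties an alkyne carbon to one end of the unit O4, C1, C10, C6. No pair of atoms bonded on the left is parted on the right. O4-C1 drops to a single bond, and C1-C10 rises to a double bond. C10-C6 drops to a single bond. C3-C8, triple in the alkyne, is a double bond in the ring. There, O4 links C1 to C3, and C6, bearing O7 as a carbonyl group, links C10 to C8.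

One set of geometries, optimised at B3LYP-D3(BJ)/def2-SVP, serves both levels; each reaction energy is taken between the separate, relaxed molecules of the two sides; electronic energies in the gas phase are used throughout. This step's reaction energy is -60.5 kcal/mol at B3LYP-D3(BJ)/def2-SVP and -52.7 kcal/mol at B3LYP-D3(BJ)/def2-TZVP: the reaction energy shifts by +7.8 kcal/mol. For this class (277 counted steps), the same change of level shifts the reaction energy by +7.7 kcal/mol in the median, by +7.0 kcal/mol to +8.8 kcal/mol in eight of ten; this step, one of those counted, lies inside that span. Given a further step of the class, add 7.7 kcal/mol to the value at B3LYP-D3(BJ)/def2-SVP, and the result estimates that step's reaction energy at B3LYP-D3(BJ)/def2-TZVP, usually to within 1.1 kcal/mol, as far as that span reaches from the median; it is the shift's spread that the margin measures: how near either level comes to the true value is another matter. For this step the rule yields -60.5 kcal/mol plus 7.7 kcal/mol, that is -52.8 kcal/mol; the value computed at B3LYP-D3(BJ)/def2-TZVP is -52.7 kcal/mol; the difference, 0.1 kcal/mol, is inside the margin.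

How often such an estimate holds was counted on some computed cases of the class; for further cases it may hold less often.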